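Start with the drawing: `CO[c:2]1[cH:7][cH:9]o[cH:8]1.FC(F)[CH:6]=[O:5]>>CO[C:2]1=[CH:7][C@H:9]2O[C@@H:8]1[C@@H:6](C(F)F)[O:5]2`. On the furan `CO[c:2]1[cH:7][cH:9]o[cH:8]1` the methoxy group sits on C2, and C2 is bonded to C8, one of the two ring carbons that react. C9, the other, lies across the ring oxygen from C8. On the aldehyde `FC(F)[CH:6]=[O:5]` the difluoromethyl group sits directly on C6, the carbonyl carbon. Which bonds must form? C8-C6 and C9-O5, and the reacting atoms make a ring of six atoms at an endo transition state.

What is changed? Swap that group for propyl and you have the second member, with `CCC[CH:6]=[O:5]` as the aldehyde. The change stands on C6, an atom that gains a bond.

What should that do to the barrier? The forecaster reasoned that the two fluorines would pull density away from the carbonyl and make C6 a much better acceptor. It expected the propyl group to push density towards the carbonyl and make C6 less willing to accept. The forecaster concluded that the difluoromethyl aldehyde would react with the lower barrier. It judged that this swing in electrophilicity would open a gap and guessed a figure for it.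

The level is ωB97M-V/def2-TZVP//B3LYP-D3(BJ)/def2-SVP in the gas phase, the energies are given in electronic energy and a barrier is counted from the separated molecules, unless something else is named. The blind forecast that the difluoromethyl member would have the lower barrier holds: the barrier in electronic energy above the separated molecules at ωB97M-V/def2-TZVP//B3LYP-D3(BJ)/def2-SVP in the gas phase for the difluoromethyl member, 11.3 kcal/mol, is lower than that for the propyl member, 20.4 kcal/mol. On the size of the gap, the blind forecast of 5.0 kcal/mol for the gap by which the difluoromethyl member would lie below the other, both barriers taken in electronic energy above the separated molecules at ωB97M-V/def2-TZVP//B3LYP-D3(BJ)/def2-SVP in the gas phase, came out 4.1 kcal/mol too small. Side by side, the barrier in electronic energy above the separated molecules at ωB97M-V/def2-TZVP//B3LYP-D3(BJ)/def2-SVP in the gas phase of the propyl member lies 9.1 kcal/mol above that of the difluoromethyl member.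

Now open up each transition state. Which bond do you look at now? The one on the changed atom: C8-C6 at the transition state of the difluoromethyl member, 1.82 Å, is shorter than that bond at the transition state of the propyl member, 1.88 Å. And the other forming bond? C9-O5 at the transition state of the propyl member, 2.04 Å, is shorter than that bond at the transition state of the difluoromethyl member, 2.11 Å.

For the next question, by bond order is meant the Wiberg bond order in the IAO basis, at B3LYP-D3(BJ)/def2-SVP. How far have the two bonds come? The mean share of their change in bond order that the two forming bonds have made at the transition state of the difluoromethyl member, 50%, and that at the transition state of the propyl member, 50%, are about the same. Which of them is out in front in each member? C8-C6 is further along than C9-O5 at the transition state of the difluoromethyl member, and C8-C6 is further along than C9-O5 at the transition state of the propyl member. How evenly do they change? The synchronicity at the transition state of the propyl member, 0.75, is larger than that at the transition state of the difluoromethyl member, 0.67. And where on the path does this point stand? The transition state is central in both members.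

In the drawn product C2-C7 rises to a double bond and C2-C8, C7-C9 and C6-O5 drop to single bonds. Where does the step end in energy? The reaction energy in electronic energy between the separate, relaxed molecules of the two sides at ωB97M-V/def2-TZVP//B3LYP-D3(BJ)/def2-SVP in the gas phase for the difluoromethyl member, -9.5 kcal/mol, is lower than that for the propyl member, -4.1 kcal/mol. Put beside the first two barriers a second pair: the barrier in electronic energy above the separated molecules at B3LYP-D3(BJ)/def2-SVP in the gas phase for the propyl member, 18.9 kcal/mol, is higher than that for the difluoromethyl member, 8.0 kcal/mol.

Does the C9-O5 distance go along with the barrier here?

In this pair the lower barrier in electronic energy above the separated molecules at ωB97M-V/def2-TZVP//B3LYP-D3(BJ)/def2-SVP in the gas phase goes with the longer C9-O5 distance at the transition state.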